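`CC(C)C/[CH:3]=[CH:2]/[CH2:4][SiH:1](C)C>>CC(C)C[C@H:3]([CH:2]=[CH2:4])[SiH:1](C)C`

`CCC(=O)/[CH:3]=[CH:2]/[CH2:4][SiH:1](C)C>>CCC(=O)[C@@H:3]([CH:2]=[CH2:4])[SiH:1](C)C`

Each of the two reactions drawn here, read from left to right, is a 1,3-silyl shift of an allylsilane.

The two structures differ in one group: an isobutyl group in the isobutyl member, a propanoyl group in the propanoyl member. Each reactant is an open-chain molecule in which Si1 carries two methyl groups and a hydrogen and is bonded to the methylene carbon C4; C4 is bonded to C2, and C2 is joined to C3 by a double bond. In both reactions, Si1-C3 forms and Si1-C4 breaks, while C4-C2 rises to a double bond and C2-C3 drops to a single bond. The varied group stands on C3, an atom that gains a bond to silicon. In the isobutyl member a methylene carbon ties C3 to a carbon with two methyl groups; in the propanoyl member a carbonyl carbon stands on C3, and that carbon bears the oxygen and an ethyl group. Each product has a terminal vinyl group built from C2 and C4, and C3 now carries four different substituents: hydrogen, the dimethylsilyl group, that vinyl group and the varied group.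

Both members' barriers are counted from the reactant at its lowest located minimum; every barrier below is an electronic energy in the gas phase; one set of geometries, from B3LYP-D3(BJ)/def2-SVP, serves both levels; gaps of 1.0 kcal/mol or less are left uncalled.

At B3LYP-D3(BJ)/def2-SVP one finds a barrier of 51.3 kcal/mol for the isobutyl member and of 43.0 kcal/mol for the propanoyl member: the two lie 8.3 kcal/mol apart, and the propanoyl member has the lower barrier.

The isobutyl member comes to a barrier of 50.0 kcal/mol at B3LYP-D3(BJ)/def2-TZVP, the propanoyl member to one of 42.0 kcal/mol; the gap is 8.0 kcal/mol, and the lower barrier is the propanoyl member's.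

The isobutyl member's barrier moves by -1.3 kcal/mol from B3LYP-D3(BJ)/def2-SVP to B3LYP-D3(BJ)/def2-TZVP, the propanoyl member's by -1.0 kcal/mol; taken as the propanoyl member's barrier less the isobutyl member's, the gap is -8.3 kcal/mol at B3LYP-D3(BJ)/def2-SVP and -8.0 kcal/mol at B3LYP-D3(BJ)/def2-TZVP, a move of 0.3 kcal/mol.

With 245 pairs of 186 reactions of this class counted, the sizes of the moves have these medians: 1.3 kcal/mol for a barrier, 0.1 kcal/mol for a gap; for eight of ten gaps the move is 0.4 kcal/mol or less; the order that is called at B3LYP-D3(BJ)/def2-SVP, in 158 pairs, stands at B3LYP-D3(BJ)/def2-TZVP in 149, is turned round in none and is too close to call in 9; this pair is one of those counted.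

As for a further pair of this class, take the gap at B3LYP-D3(BJ)/def2-SVP as the estimate of the gap at B3LYP-D3(BJ)/def2-TZVP, usually to within 0.4 kcal/mol; against a gap's 0.1 kcal/mol, a barrier's own median move is 1.3 kcal/mol: twice as much or more; these numbers are on the change of level alone, not on how true either level is.

For this pair the gap's move is 0.3 kcal/mol: within the 0.4 kcal/mol of eight in ten; and the order stands: the lower barrier is the propanoyl member's at B3LYP-D3(BJ)/def2-SVP and at B3LYP-D3(BJ)/def2-TZVP.

How often such an estimate holds was counted on some computed cases of the class; for further cases it may hold less often.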